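Forecast versus calculation for the ring closure between `[CH2:2]=[CH:9]/[CH:7]=[CH:1]/C(F)(F)F` and `[CH2:4]=[CH:5][N+](=O)[O-]`, written down so I can check my own calibration later.

The forecaster thought at once of a cycloaddition in a single step, in which a four-carbon chain and a two-carbon alkene would close a ring. Reading the drawn structures: C1 carries the trifluoromethyl group, C2 is the methylene end of the same chain, C5 carries the nitro group and C4 is the methylene end of the alkene. C1-C4 forms and C2-C5 forms. C9-C7 rises to a double bond. C2-C9 drops to a single bond, and C7-C1 and C5-C4 each drop to a single bond as well. The product `O=[N+]([O-])[C@@H]1CC=C[C@@H](C(F)(F)F)C1` is a six-membered carbon ring with the nitro group and the trifluoromethyl group on it.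

The forecaster reasoned that the nitro group would polarise its alkene and make C4 the electrophilic carbon. It reasoned that C4 would therefore engage the chain first, so that C1-C4 should be the shorter of the two new bonds at the saddle point. The forecaster thought the trifluoromethyl group on C1 would stretch that contact somewhat. C2-C5 was expected to lag well behind and to be the long contact. For the barrier, the forecaster argued that the trifluoromethyl group would deactivate the chain and push the climb up, while the nitro group was expected to keep it moderate. The forecaster judged the reaction to be strongly polar and quite exothermic, so the saddle point should lie early, with both new bonds still long.

Now the calculation. For names: partner A is `[CH2:2]=[CH:9]/[CH:7]=[CH:1]/C(F)(F)F`, which bears C1, C2, C7 and C9, and partner B is `[CH2:4]=[CH:5][N+](=O)[O-]`, which bears C4 and C5. The saddle point that was located is the exo one, and its reacting atoms form a ring of six atoms. It has a single imaginary frequency of 438i cm-1. Within that mode, C2-C5 makes up 48% of the stretching of the two forming bonds in the imaginary mode, and C1-C4 makes up 52% of the stretching of the two forming bonds in the imaginary mode.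

Geometry comes next, starting with the bond to the nitro-bearing carbon. The optimised structure has C2-C5 at 2.41 Å at the transition state. On that distance, the forecast of 2.62 Å for C2-C5 is 0.21 Å longer than the calculated value. The other new bond joins the carbon with the trifluoromethyl group to the methylene end of partner B, and here the structure shows C1-C4 at 2.15 Å. The forecast of 2.18 Å for C1-C4 is 0.03 Å longer than the calculated value and counts as a hit. For reference, the finished ring has C2-C5 at 1.53 Å at the product end of the path and C1-C4 at 1.54 Å.

How far along is the bonding? A note on definitions: charges are IAO charges and bond orders are Wiberg bond orders in the IAO basis, at B3LYP-D3(BJ)/def2-SVP. By that count, C2-C5 stands at 27% of its change in bond order at the transition state, and C1-C4 stands at 39% of its change in bond order. Over the pair, on average the two forming bonds stand at 33% of their change in bond order. The calculation also assigns a synchronicity of 0.81 at the transition state. As to where the saddle point sits on the path: the blind forecast that the transition state would be early holds: this is an early transition state.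

A side note on electron flow between the partners. Of the two frontier gaps, the gap from the HOMO of partner A to the LUMO of partner B at B3LYP-D3(BJ)/def2-SVP, 4.5 eV, is smaller than the gap from the HOMO of partner B to the LUMO of partner A at B3LYP-D3(BJ)/def2-SVP, 6.4 eV. In terms of charge, partner A has given up 0.10 e of charge at the transition state.

Energies last. The convention for these notes: what follows is electronic energy at ωB97M-V/def2-TZVP on geometries from B3LYP-D3(BJ)/def2-SVP in the gas phase wherever nothing else is named, with each barrier counted from the separated molecules. The whole reaction comes with a reaction energy of -52.0 kcal/mol in electronic energy between the separate, relaxed molecules of the two sides at ωB97M-V/def2-TZVP//B3LYP-D3(BJ)/def2-SVP in the gas phase. At the level of the geometry optimisation there is a decomposition worth keeping: the 18.0 kcal/mol of electronic energy to distort partner A, the 8.8 kcal/mol of electronic energy to distort partner B and the electronic interaction energy of -18.0 kcal/mol between them add up to the barrier of 8.8 kcal/mol in electronic energy above the separated molecules at B3LYP-D3(BJ)/def2-SVP in the gas phase. The value to compare against is a barrier of 16.4 kcal/mol in electronic energy above the separated molecules at ωB97M-V/def2-TZVP//B3LYP-D3(BJ)/def2-SVP in the gas phase. Set against this number, the blind forecast of 18.5 kcal/mol for the barrier in electronic energy above the separated molecules at ωB97M-V/def2-TZVP//B3LYP-D3(BJ)/def2-SVP in the gas phase lies 2.1 kcal/mol over the calculated value.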